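Bonds to make and break in `N[C:1](O)=[O:8].C#[C:6][C:2](=O)[OH:3]>>C#[C:6][C:1](N)(O)[OH:8].O=[C:2]=[O:3]`: C1-C6 and O8-H3 have to form, while C2-C6 and O3-H3 have to break. This step is classed by the bonds that change in it: a carbon-carbon bond forms, a hydrogen-oxygen bond forms, a carbon-carbon bond breaks, a hydrogen-oxygen bond breaks, a carbon-oxygen single bond becomes a double bond and a carbon-oxygen double bond becomes a single bond; the other members are steps that start from two molecules, taken from a public data set and computed anew, that share this pattern. The sorting looks at the changing bonds and at which of them share an atom, at nothing beyond in the molecules; the members hold up to 10 non-hydrogen atoms.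

On the left stand two neutral molecules. One is carbamic acid: C1 carries an amino group, a hydroxyl group and O8, which is its carbonyl oxygen. The other is propiolic acid, a terminal alkyne with a carboxylic acid group on its inner carbon. In it C2 is the carboxyl carbon, bonded to C6, to a carbonyl oxygen and to O3, and O3 carries H3, the acid hydrogen. C6 is the inner alkyne carbon, triple-bonded to a terminal carbon that carries a hydrogen. The acid hydrogen of one molecule ends up on the carbonyl oxygen of the other, and the alkyne carbon C6 ends up on the carbonyl carbon C1. C1-O8 drops to a single bond and C2-O3 rises to a double bond. At the saddle point the reacting atoms form a ring of six atoms: C1, C6, C2, O3, H3, O8. In the product C1 now bears an ethynyl group, an amino group and two hydroxyl groups, one of them the new O8-H3. C2 departs as carbon dioxide, with O3 as one of its two oxygens.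

The two barriers are taken from the separated molecules; one level serves throughout, B3LYP-D3(BJ)/def2-SVP, for geometries and harmonic frequencies too; free energies are for ideal gases at 1 atm each, 298.15 K; in this class two molecules meet at the saddle point. Three terms lead from the electronic barrier to the free energy of activation: zero-point energy, thermal enthalpy, and minus the temperature times the entropy, each as a change. A correction of +10.7 kcal/mol leads from this step's barrier of 41.9 kcal/mol in electronic energy to 52.6 kcal/mol in free energy. By itself the entropy term is +11.3 kcal/mol: two molecules that moved freely are one unit at the saddle point, and that motion is now vibration. 109 steps counted for the class: a median correction of +10.8 kcal/mol, four in five between +9.4 kcal/mol and +12.7 kcal/mol; this step's correction lies inside that range. The rule to carry over: electronic barrier plus 10.8 kcal/mol gives the barrier in free energy, within 1.9 kcal/mol for at least four in five counted steps. Tried on this step: 41.9 kcal/mol and 10.8 kcal/mol add up to 52.7 kcal/mol; the calculation gives 52.6 kcal/mol: 0.1 kcal/mol off, inside the margin.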